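Put this on the board: `C1C[N+:8]([O-:5])=[CH:4]C1.c1cc(C[C:9]#[CH:6])co1>>c1cc(C[C:9]2=[CH:6][C@H:4]3CCC[N:8]3[O:5]2)co1`. What is the forecaster's first thought? The forecaster judged the furylmethyl group on C9 to be essentially an alkyl group.

Before we follow that thought, let us name the step. The step drawn here, read from left to right, is a 1,3-dipolar cycloaddition of a nitrone to an alkyne. Partner A is `[O-:5][N+:8]1=[CH:4]CCC1`, which bears C4, O5 and N8, and partner B is `[CH:6]#[C:9]Cc1ccoc1`, which bears C6 and C9. You can read the changes off the drawing. Two bonds form, C4-C6 and O5-C9, and a new five-membered ring closes through C4, C6, C9, O5 and N8. C4-N8 drops to a single bond, and the triple bond C6-C9 is drawn double in the product.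

What barrier would you guess from the structures alone? The forecaster reasoned that the group on C9 would neither withdraw nor donate strongly, and that the alkyne would be a relatively unreactive partner. It thought the linear alkyne carbons would have to bend toward the product geometry. It reasoned that the locked ring of partner A should help. From these points it guessed one figure for the barrier.

And the two forming bonds? The forecaster expected C4-C6 to form ahead of O5-C9, because the terminal alkyne carbon should carry the larger orbital coefficient and because it mistook the nitrone carbon for the more nucleophilic end, which in a nitrone is the oxygen. It expected C4-C6 to be the shorter of the two at the transition state. It reasoned that both bonds would still be long and the alkyne only partly bent at that point, so it concluded that the transition state would lie midway along the path and be central.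

Now to the calculation. The path has a single stage. The saddle point carries a single imaginary frequency of 437i cm-1.

Where do the forming bonds stand? The optimised structure has C4-C6 measuring 2.16 Å at the transition state. The forecast of 2.20 Å for C4-C6 was 0.04 Å too long, which counts as a hit. The other new bond shows O5-C9 measuring 2.15 Å. For the oxygen end, the forecast of 2.40 Å for O5-C9 was 0.25 Å too long. The finished ring has C4-C6 measuring 1.51 Å at the product end of the path and O5-C9 measuring 1.37 Å.

How far have the bonds come? You need the yardstick here: the bond orders are of Wiberg's kind, in the IAO basis and the charges are IAO charges, at B3LYP-D3(BJ)/def2-SVP. At the saddle point you find C4-C6 with a bond order of 0.36 at the transition state beside O5-C9 with a bond order of 0.29. Among the bonds already drawn in the partners stand C4-N8 with a bond order of 1.35, C6-C9 with a bond order of 2.49 and O5-N8 with a bond order of 1.23. C4-C6 stands at 35% of its change in bond order, and O5-C9 stands at 27% of its change in bond order. The two forming bonds have made 31% of their change in bond order on average. The blind forecast that the transition state would be central does not hold: this is an early transition state.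

What about the electrons? The gap from the HOMO of partner A to the LUMO of partner B at B3LYP-D3(BJ)/def2-SVP, 5.9 eV, and the gap from the HOMO of partner B to the LUMO of partner A at B3LYP-D3(BJ)/def2-SVP, 6.0 eV, are about the same. Partner A has given up 0.04 e of charge at the transition state, and partner B has taken up 0.04 e of charge at the transition state.

That leaves the energies. Energies are given in electronic energy with zero-point energy at B3LYP-D3(BJ)/def2-TZVP//B3LYP-D3(BJ)/def2-SVP in the gas phase and a barrier is counted from the complex of the two partners, unless something else is named. Across the whole step the calculation gives a reaction energy of -31.1 kcal/mol between the minima at the two ends of the path, in electronic energy with zero-point energy at B3LYP-D3(BJ)/def2-TZVP//B3LYP-D3(BJ)/def2-SVP in the gas phase.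

What does the climb consist of? The 13.8 kcal/mol of electronic energy to distort partner A, the 11.5 kcal/mol of electronic energy to distort partner B and the electronic interaction energy of -19.9 kcal/mol between them add up to the barrier of 5.4 kcal/mol in electronic energy above the separated molecules at B3LYP-D3(BJ)/def2-SVP in the gas phase.

The final question is the height you began with. Here the calculation arrives at a barrier that comes to 20.2 kcal/mol above the complex of the two partners, in electronic energy with zero-point energy at B3LYP-D3(BJ)/def2-TZVP//B3LYP-D3(BJ)/def2-SVP in the gas phase. The blind forecast of 15.0 kcal/mol for the barrier in electronic energy with zero-point energy above the complex of the two partners at B3LYP-D3(BJ)/def2-TZVP//B3LYP-D3(BJ)/def2-SVP in the gas phase was 5.2 kcal/mol too low.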